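Let us start with what the forecaster could see, and what not. It had the two drawn molecules, the list of bonds that change, and the question. It had no number from any calculation. You are in the same position for the next minutes, so look at the structures with me.

To fix the names: partner A is `[CH2:6]=[N+:1]([O-:8])CC(=O)OC`, which bears N1, C6 and O8, and partner B is `C/[CH:3]=[CH:7]/C=O`, which bears C3 and C7. In partner A the nitrogen N1 carries a formal positive charge and O8 a formal negative one, and C6 is a methylene end with nothing else on it. The nitrogen also carries a methylene group that leads to a methyl ester. In partner B the carbon C3 bears a methyl group and C7 bears the aldehyde. What has to happen? C6-C7 forms and O8-C3 forms, and the product `COC(=O)CN1C[C@H](C=O)[C@@H](C)O1` is a saturated ring of five atoms with nitrogen and oxygen side by side.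

Now the reasoning from the structures alone. The forecaster reasoned that the bare methylene end would make partner A reactive. It thought that the ester on the nitrogen substituent should cost only a small amount of barrier. The forecaster argued that the aldehyde should pull down the acceptor orbital of partner B, so that the two partners would suit each other electronically. From this it expected a barrier typical of an activated addition of this kind, counted from the complex. On the geometry, the forecaster assumed that additions like this one would release energy, and it expected both new bonds to be still long at the saddle point. It guessed the oxygen-carbon distance to be the shorter of the two, since it thought the oxygen end should be the more nucleophilic one and C3 the more electrophilic site. The forecaster concluded that the transition state should lie early.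

What does the optimised saddle point look like? The reacting atoms form a ring of five atoms, in the exo arrangement, with the aldehyde carbonyl s-trans to the reacting double bond beside it, and the path has a single stage. The carbon-carbon contact comes out as C6-C7 at 2.26 Å at the transition state. On that distance, the forecast of 2.22 Å for C6-C7 was 0.04 Å too short, which counts as a hit. And the other contact? The same structure has O8-C3 at 1.96 Å. The forecast of 2.10 Å for O8-C3 was 0.14 Å too long, which counts as a hit.

How far have the bonds come? You need a convention before any answer: bond orders are Wiberg bond orders in the IAO basis and charges are IAO charges, at B3LYP-D3(BJ)/def2-SVP. With that in hand, C6-C7 has covered 35% of the way to its product bond order at the transition state, and O8-C3 has covered 45% of the way to its product bond order. For the pair as a whole, the two forming bonds have made 40% of their change in bond order on average. As to where the saddle point sits on the path, the blind forecast that the transition state would be early does not hold: the saddle point is central.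

That leaves the height of the climb. One more convention, and then the number: energies are given in electronic energy at ωB97X-D/def2-TZVP//B3LYP-D3(BJ)/def2-SVP in the gas phase, unless something else is named, and a barrier is counted from the complex of the two partners. How much does the answer depend on the method? Here on the geometries optimised at B3LYP-D3(BJ)/def2-SVP, the saddle point's and those of the minima on both sides, the barrier in electronic energy above the complex of the two partners in the gas phase comes to 15.3 kcal/mol at B3LYP-D3(BJ)/def2-SVP, 16.9 kcal/mol at B3LYP/6-31G(d), 17.1 kcal/mol at M06-2X/6-311+G(d,p), 18.6 kcal/mol at ωB97X-D/6-311+G(d,p) and 19.3 kcal/mol at ωB97X-D/def2-TZVP. The value to keep in mind from this row is a 19.3 kcal/mol barrier in electronic energy above the complex of the two partners at ωB97X-D/def2-TZVP//B3LYP-D3(BJ)/def2-SVP in the gas phase. For this barrier, the blind forecast of 14.5 kcal/mol for the barrier in electronic energy above the complex of the two partners at ωB97X-D/def2-TZVP//B3LYP-D3(BJ)/def2-SVP in the gas phase was 4.8 kcal/mol too low.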